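In the reactant `C=[CH:5][O:3]/[C:2](N)=[C:4](\C)O` the ether oxygen O3 joins a vinyl group, through C5, to the alkene carbon C2. C2 also bears an amino group and is doubly bonded to C4, which carries a methyl and a hydroxyl group. In the product `C=[CH:5][C@:4](C)(O)[C:2](N)=[O:3]` the vinyl group sits on C4, now a carbon with four single bonds, and C2 belongs to a primary amide. Reading one structure against the other names the changes. C4-C5 forms. C5-O3 breaks. C2-O3 rises to a double bond. C2-C4 drops to a single bond. The vinyl carbon C5 thus passes from O3 to C4 across C2, and at the saddle point the reacting atoms C5, O3, C2 and C4 form a ring of four atoms.

The saddle point and the minima on both sides of it were optimised at B3LYP-D3(BJ)/def2-SVP; the two other levels are single points on those structures. How high is the barrier of this vinyl shift, and what does each of the other levels do to the number? An energy needs its convention: what follows is electronic energy at B3LYP-D3(BJ)/def2-SVP in the gas phase wherever nothing else is named, with each barrier counted from the minimum at the reactant end of the path.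

The shifts are told before the barriers, one level after the other. For the M06-2X level, set against B3LYP-D3(BJ)/def2-SVP, M06-2X/def2-TZVP//B3LYP-D3(BJ)/def2-SVP raises the barrier, counted from the minimum at the reactant end of the path, by 3.5 kcal/mol, both in electronic energy in the gas phase. For the ωB97M-V level, set against B3LYP-D3(BJ)/def2-SVP, ωB97M-V/def2-TZVP//B3LYP-D3(BJ)/def2-SVP moves the barrier, counted from the minimum at the reactant end of the path, by 0.4 kcal/mol, which counts as about the same, both in electronic energy in the gas phase.

The barriers themselves stand in the same order of levels: keeping the structures of the saddle point and of the minima on both sides as B3LYP-D3(BJ)/def2-SVP gave them, the barrier in electronic energy above the minimum at the reactant end of the path in the gas phase is 50.7 kcal/mol at B3LYP-D3(BJ)/def2-SVP, 54.2 kcal/mol at M06-2X/def2-TZVP and 51.1 kcal/mol at ωB97M-V/def2-TZVP.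

What remains is the energy between reactant and amide. The geometry's own level yields a reaction energy in electronic energy between the minima at the two ends of the path at B3LYP-D3(BJ)/def2-SVP in the gas phase that comes to -33.9 kcal/mol. The next level has a reaction energy in electronic energy between the minima at the two ends of the path at M06-2X/def2-TZVP//B3LYP-D3(BJ)/def2-SVP in the gas phase that comes to -32.7 kcal/mol. The third level returns a reaction energy in electronic energy between the minima at the two ends of the path at ωB97M-V/def2-TZVP//B3LYP-D3(BJ)/def2-SVP in the gas phase that comes to -35.2 kcal/mol.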